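Here is the step as drawn: `c1(cc2[C@H:2]([C@H:4]([O:8][C:1](C)=[O:3])C(C)(Oc2cc1)C)n1ccnc1-c1ccccc1)Cl>>[OH:3][C:1](=[O:8])C.c1(nccn1[C:2]1=[CH:4]C(C)(C)Oc2ccc(Cl)cc21)-c1ccccc1`

C2 carries H2, the nitrogen of a phenyl-substituted imidazole ring and a carbon of the chlorinated benzene ring. Its neighbour C4 carries O8 and is bonded to the ring carbon with two methyl groups. O8 belongs to the acetate group: it is bonded to C1, and C1 also bears a methyl group and the carbonyl oxygen O3. H2 and O8 therefore sit on neighbouring carbons, and O3 is joined to O8 through C1.

The drawing shows a loss of acetic acid from an acetate.

Which bonds have to change? O3-H2 forms, while O8-C4 and C2-H2 break. C1-O3 turns into a single bond, C1-O8 becomes double, and C4-C2 rises to a double bond.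

How long are the bonds involved on either side of the step? The optimised structure of the reactant has an O8-C4 separation of 1.43 Å at the start of the path and a C2-H2 distance of 1.09 Å at the reactant end. The acetic acid carries an O3-H2 length of 0.97 Å at the product end of the path.

What do these three bonds look like at the transition state? The saddle point shows O3-H2 of length 1.22 Å and O8-C4 at 1.89 Å and C2-H2 at 1.40 Å in the transition state.

How much bonding does each of them keep or gain there? In what comes next, the Wiberg bond orders were computed with GFN2-xTB. H2 is shared, with a bond order of 0.43 for O3-H2 in the transition structure and a bond order of 0.38 for C2-H2. The link between the acetate group and the ring comes in with a bond order of 0.40 for O8-C4.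

What about the bonds that are drawn with a changed multiplicity? The acetate group has a bond order of 1.41 for C1-O3 and a bond order of 1.47 for C1-O8. The two ring carbons have a bond order of 1.29 for C4-C2.

How high does the barrier lie, and where does the step come out? For these questions, the scale is gas-phase free energy (1 atm, 298 K, low modes after Grimme), from the starting minimum. Both geometries and energies stem from OrbMol v2 (a neural network potential). The potential was fitted to ωB97M-V in def2-TZVPD. Every electronic energy holds a correction from a small network taught on similar steps at the potential's target DFT level. The climb comes out as a 41.3 kcal/mol barrier. For the balance of the step, the calculation yields an energy change of 0.1 kcal/mol, between the minima at either end, with the products together as one complex. One initial conformer underlies the barrier. The correction enters the electronic energy only, and the thermal terms are the potential's own.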